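Which bonds have to be made and broken, between which labelled atoms, in the step `C[N+:2](=[CH2:7])[N-:3]C(=O)C(F)(F)F.c1csc([C:1]#[CH:4])c1>>C[N:2]1[CH2:7][CH:4]=[C:1](c2cccs2)[N:3]1C(=O)C(F)(F)F`?

The step drawn here, read from left to right, is a 1,3-dipolar cycloaddition of an azomethine imine to an alkyne.

Two bonds have to be made: C7-C4 forms between the methylene carbon of one molecule and the hydrogen-bearing alkyne carbon of the other, and N3-C1 forms between the acylated nitrogen and the alkyne carbon that carries the thiophene ring. No bond has to be broken outright: C7-N2 drops to a single bond, and C4-C1, a triple bond on the left, drops to a double bond.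

On the left stands `[CH2:7]=[N+:2](C)[N-:3]C(=O)C(F)(F)F`. In it, N2 carries a methyl group and a formal positive charge and is double-bonded to the methylene carbon C7, while its neighbour N3 carries a formal negative charge and a trifluoroacetyl group. The other reactant, `[CH:4]#[C:1]c1cccs1`, is an alkyne whose C4 carries one hydrogen and whose C1 carries a thiophene ring, attached through the ring carbon next to sulfur.

On the right stands `C[N:2]1[CH2:7][CH:4]=[C:1](c2cccs2)[N:3]1C(=O)C(F)(F)F`, one neutral molecule with a five-membered ring made up of N2, C7, C4, C1 and N3. The formal charges of the left side are gone from N2 and N3. In this ring, C7 is a methylene carbon bonded to N2 and C4. C1 is bonded to N3, to C4 and to the thiophene ring, and N3 is bonded to N2, to C1 and to the carbonyl carbon of the trifluoroacetyl group. The thiophene ring and the trifluoroacetyl group stand on neighbouring ring atoms.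

Reaction energies are differences between the separate, relaxed molecules of the two sides; the energies are electronic, in the gas phase; both levels are run on one set of geometries, from B3LYP-D3(BJ)/def2-SVP. From M06-2X/def2-TZVP to ωB97M-V/def2-TZVP this step's reaction energy goes from -54.1 kcal/mol to -57.8 kcal/mol: a shift of -3.7 kcal/mol. For this class (448 counted steps), the same change of level shifts the reaction energy by -3.5 kcal/mol in the median, by -4.1 kcal/mol to -2.6 kcal/mol in eight of ten; this step is among those counted and lies inside that span. As to a further step of the class, the class's rule gives that step's reaction energy at ωB97M-V/def2-TZVP as the one at M06-2X/def2-TZVP less 3.5 kcal/mol, give or take 0.9 kcal/mol (how far that span reaches from its median); what the margin covers is the shift's spread among the counted steps, not the error of either level. For this step the rule yields -54.1 kcal/mol less 3.5 kcal/mol, that is -57.6 kcal/mol, where ωB97M-V/def2-TZVP gives -57.8 kcal/mol, 0.2 kcal/mol away, inside the margin; taken over unchanged, the value at M06-2X/def2-TZVP would lie 3.7 kcal/mol from the one at ωB97M-V/def2-TZVP.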